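`CO[C:7]1=[CH:3][CH:4]=[CH:5]C1.FC(F)(F)[CH:1]=[O:8]>>CO[C@@:7]12C[C@@H:5]([CH:4]=[CH:3]1)[O:8][C@@H:1]2C(F)(F)F`

`CO[C:7]1=[CH:3][CH:4]=[CH:5]C1.C[CH:1]=[O:8]>>CO[C@@:7]12C[C@@H:5]([CH:4]=[CH:3]1)[O:8][C@@H:1]2C`

The pair shown is made of two reactions of a single class: from left to right as drawn, a hetero-Diels-Alder reaction of a diene with a heterodienophile each time.

The one change between these two drawings is the group on C1: the trifluoromethyl member has a trifluoromethyl group there, the methyl member a methyl group. On the left-hand side of each reaction stand two molecules. One is the same in both: a five-membered carbon ring with the double bonds C7-C3 and C4-C5, a methoxy group on C7, and a methylene carbon closing the ring between C5 and C7. The other is an aldehyde, with C1 double-bonded to O8 and carrying a hydrogen and the changed group. On the right-hand side of each reaction stands one bridged molecule. Two bonds form, C7-C1 and C5-O8, and they close a six-membered ring of C7, C3, C4, C5, O8 and C1, with the methylene carbon as a bridge between C5 and C7. C7-C3, C4-C5 and C1-O8 each drop to a single bond, and C3-C4 rises to a double bond. The changed group stands directly on C1 on both sides, an atom whose bonds change. On the right-hand side, C1 is bonded to both C7 and O8.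

Reaction energies are ranked with their signs, the more negative being the lower, and not ranked at 1.0 kcal/mol or less apart; a reaction energy is, for both members, the difference between the separate, relaxed molecules of the two sides, left-hand side subtracted from right-hand side; only the medium changes; the reaction energies stay electronic and at B3LYP-D3(BJ)/def2-SVP; the structures of reactants and products were optimised once, in the gas phase, and both media use them. Taken in the gas phase, the reaction energy is -13.4 kcal/mol in the trifluoromethyl member's case and -4.5 kcal/mol in the methyl member's: a difference of 8.9 kcal/mol, and the trifluoromethyl member lies lower. The reaction energies in a conductor-like polarizable continuum model of toluene are -12.9 kcal/mol (the trifluoromethyl member) and -3.0 kcal/mol (the methyl member), so that the trifluoromethyl member lies 9.9 kcal/mol lower. The methyl member's reaction energy less the trifluoromethyl member's equals the energy of an exchange on paper, in which the methyl member's reaction runs forwards and the trifluoromethyl member's backwards. The step from the gas phase to the conductor-like model of toluene changes the reaction energy of the trifluoromethyl member by +0.5 kcal/mol and that of the methyl member by +1.5 kcal/mol; that takes the difference from +8.9 kcal/mol to +9.9 kcal/mol: a change of 1.0 kcal/mol. For 479 pairs from 470 reactions of the class, signs aside, the median is 1.1 kcal/mol for a reaction energy's shift and 0.3 kcal/mol for a difference's change, and 0.7 kcal/mol bounds the change in eight pairs out of ten; a lower member is named in the gas phase in 337 pairs; in the conductor-like model of toluene that member stays lower in 324, gives way in none, and the call is too close in 13; this pair was itself counted. Given a further pair from this class, the difference in the gas phase is kept as the estimate in the conductor-like model of toluene, with 0.7 kcal/mol either way covering eight cases out of ten; the lower member stays the lower in 324 of 337 pairs that can be ranked; the 0.3 kcal/mol of a difference compares with 1.1 kcal/mol for a reaction energy on its own: at least double; agreement between the two settings is counted; the accuracy of the continuum model is a separate matter. Carried over unchanged, this pair's difference would be off by 1.0 kcal/mol, outside the 0.7 kcal/mol allowed; in the gas phase as in the conductor-like model of toluene, the lower reaction energy belongs to the trifluoromethyl member.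

How often such an estimate holds was counted on some computed cases of the class; for further cases it may hold less often.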